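Which bonds have to be made and which broken in `COc1ccc([N+:6]([CH-:4][CH:2]=[CH2:5])=[CH2:9])cc1>>COc1ccc([N:6]2[CH:4]=[CH:2][CH2:5][CH2:9]2)cc1`? As drawn, from left to right, this step is a 1,5-electrocyclisation of a C-vinyl azomethine ylide. Take the one new bond: C9-C5 forms, joining the two methylene ends of the reactant. What has to be broken? Every pair of atoms bonded in the reactant is still bonded in the product, so no bond goes altogether; three bonds change their order. N6-C9 drops to a single bond. C2-C5 drops to a single bond as well. C4-C2 rises to a double bond.

Now look at what sits on those atoms in the reactant. N6 carries the formal positive charge and three substituents: the para-methoxyphenyl ring, the methylene C9 through its double bond, and C4. C4 carries the formal negative charge, one hydrogen and the vinyl group, in which C2 bears one hydrogen and C5 is the terminal methylene. Count the chain: C9, N6, C4, C2 and C5 make five atoms, with C9 and C5 at its two ends. The methoxy group stands para to N6 on the aryl ring and is the same on both sides of the arrow. Do any hydrogens move? None do: each of the four carbons keeps the hydrogens it had.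

What do you get? A neutral five-membered ring with N6 as its one nitrogen, closed by C9-C5, with its one double bond between C4 and C2; C5 and C9 are now adjacent ring methylenes, and N6 bears the aryl ring and no formal charge.

Geometries from B3LYP-D3(BJ)/def2-SVP; on them electronic energies in the gas phase, barriers from the reactant at its lowest located minimum. This step's barrier reads 10.4 kcal/mol at B3LYP/def2-SVP and 9.4 kcal/mol at B3LYP-D3(BJ)/def2-SVP, a move by -1.0 kcal/mol. Among the 93 steps of its class computed alike the median move is -0.5 kcal/mol; between -1.0 kcal/mol and +0.1 kcal/mol lie eight of ten: this step lies at the lower edge of that span. Between B3LYP/def2-SVP and B3LYP-D3(BJ)/def2-SVP the class's median move is small, -0.5 kcal/mol: on a next step of this class computed alike it is the allowance that counts: 0.6 kcal/mol around the barrier at B3LYP/def2-SVP with the median added, as in eight of ten or more of these steps. For this step too the sum came within the allowance: 9.9 kcal/mol, 0.5 kcal/mol from its barrier at B3LYP-D3(BJ)/def2-SVP; taken as it is, the barrier at B3LYP/def2-SVP misses that at B3LYP-D3(BJ)/def2-SVP by 1.0 kcal/mol; this step is itself among the 93 steps counted.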